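Start with the azimine as drawn, `CC[N-:9]/[N+:5](C)=[N:6]/C`. An ethyl group sits on N9, which carries the formal negative charge. The central N5 carries the formal positive charge and a methyl group, and a second methyl group sits on N6. The alkyne `FC(F)(F)[C:2]#[CH:1]` has its trifluoromethyl group on C2 and a hydrogen on C1.

The reaction as drawn is `CC[N-:9]/[N+:5](C)=[N:6]/C.FC(F)(F)[C:2]#[CH:1]>>CC[N:9]1[N:5](C)[N:6](C)[C:2](C(F)(F)F)=[CH:1]1`. Two bonds form, N6-C2 and N9-C1. N6-N5 drops to a single bond. C2-C1 is drawn triple on the left and double on the right. The product holds a ring of five atoms. As drawn, from left to right, this step is a 1,3-dipolar cycloaddition of an azimine to an alkyne.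

How high is the barrier of this step? Does it keep one value when the kind of energy changes? And from which point on the path is it counted?

What follows is electronic energy at ωB97M-V/def2-TZVP on geometries from B3LYP-D3(BJ)/def2-SVP in the gas phase wherever nothing else is named, with each barrier counted from the separated molecules. On that convention the step has a 19.2 kcal/mol barrier in electronic energy above the separated molecules at ωB97M-V/def2-TZVP//B3LYP-D3(BJ)/def2-SVP in the gas phase.

What happens to this value once the nuclei are allowed to vibrate? Zero-point energy is the energy of vibration that a molecule keeps even at absolute zero. With this term the saddle point stands at a 20.2 kcal/mol barrier in electronic energy with zero-point energy above the separated molecules at ωB97M-V/def2-TZVP//B3LYP-D3(BJ)/def2-SVP in the gas phase.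

Where does enthalpy place the same saddle point? The calculation arrives at a 19.8 kcal/mol barrier in enthalpy above the separated molecules at ωB97M-V/def2-TZVP//B3LYP-D3(BJ)/def2-SVP in the gas phase.

And free energy? The harmonic treatment yields a 32.5 kcal/mol barrier in free energy (harmonic, 1 atm) above the separated molecules at ωB97M-V/def2-TZVP//B3LYP-D3(BJ)/def2-SVP in the gas phase. Treating the low modes after Grimme yields a 33.2 kcal/mol barrier in free energy (low modes after Grimme, 1 atm) above the separated molecules at ωB97M-V/def2-TZVP//B3LYP-D3(BJ)/def2-SVP in the gas phase.

What does the standard state do to these two values? Under the molar standard state, the harmonic treatment comes to a 30.6 kcal/mol barrier in free energy (harmonic, 1 M) above the separated molecules at ωB97M-V/def2-TZVP//B3LYP-D3(BJ)/def2-SVP in the gas phase. The treatment after Grimme, under that same state, comes to a 31.3 kcal/mol barrier in free energy (low modes after Grimme, 1 M) above the separated molecules at ωB97M-V/def2-TZVP//B3LYP-D3(BJ)/def2-SVP in the gas phase.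

So far the count has begun at the separated molecules. What other starting point does the path offer? The step also has an 11.1 kcal/mol barrier in electronic energy above the complex of the two partners at ωB97M-V/def2-TZVP//B3LYP-D3(BJ)/def2-SVP in the gas phase. The harmonic free energy under the molar standard state gives a 14.6 kcal/mol barrier in free energy (harmonic, 1 M) above the complex of the two partners at ωB97M-V/def2-TZVP//B3LYP-D3(BJ)/def2-SVP in the gas phase.

How far apart do the two zeros lie at the level of the geometries? Counted from the complex of the two partners the barrier in electronic energy at B3LYP-D3(BJ)/def2-SVP in the gas phase is 5.4 kcal/mol lower than counted from the separated molecules. Keep basis-set superposition in mind: with a double-zeta basis, partners that sit close use each other's basis functions, so the complex and the saddle point both come out a few kcal/mol too low relative to the separated molecules.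

Where does the step lead once the ring has closed? The path has a reaction energy in electronic energy between the minima at the two ends of the path at B3LYP-D3(BJ)/def2-SVP in the gas phase that comes to -55.3 kcal/mol. The step has a reaction energy in electronic energy between the minima at the two ends of the path at ωB97M-V/def2-TZVP//B3LYP-D3(BJ)/def2-SVP in the gas phase that comes to -56.5 kcal/mol.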